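Look at the reaction as drawn, `C/[N+:8]([CH2-:3])=[CH:7]\C#N.COC[CH:4]=[CH2:2]>>COC[C@H:4]1[C@@H:7](C#N)[N:8](C)[CH2:3][CH2:2]1`, and start with what sits on the reacting atoms. In the molecule on the left, C7 bears a cyano group and a hydrogen, and it is double-bonded to N8. N8 carries a methyl group and the formal positive charge. C3 is a methylene end with the formal negative charge. In the molecule on the right, C4 bears the methoxymethyl group, and C2 is a terminal methylene with no group on it.

The step drawn here, read from left to right, is a 1,3-dipolar cycloaddition of an azomethine ylide to an alkene.

To keep the names straight, partner A is `[CH2-:3]/[N+:8](C)=[CH:7]/C#N`, which bears C3, C7 and N8, and partner B is `[CH2:2]=[CH:4]COC`, which bears C2 and C4. What has to change? Two bonds form, C7-C4 and C3-C2, and C4-C2 and C7-N8 each drop to a single bond. The product, `COC[C@@H]1CCN(C)[C@@H]1C#N`, holds a five-membered ring with one nitrogen in it.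

What could you foresee from these structures alone? A forecaster tried just that, with no numbers in hand. The forecaster reasoned that the cyano group would pull negative charge toward C7 and leave that end a weaker attacker. It reasoned that the unsubstituted C3 would hold a large share of the filled orbital of partner A. The end carbon C2 should likewise hold the larger share of the empty orbital of partner B. The forecaster concluded that C3-C2 would be further along than C7-C4 at the transition state. It guessed a length for each of these two bonds, with the one for C7-C4 the greater. For the height of the climb, the forecaster expected partner A to be somewhat less reactive than a ylide without the cyano group. It assumed that partner B would offer little help and that the step would still be fairly easy.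

Now go to the saddle point. How long are the two forming bonds? The optimised structure has C7-C4 at 2.52 Å and C3-C2 at 2.29 Å at the transition state. The forecast of 2.52 Å for C7-C4 came out exactly right, which counts as a hit. The forecast of 2.20 Å for C3-C2 came out 0.09 Å too short, which counts as a hit.

How far has each bond come? The charges are IAO charges and the bond orders are of Wiberg's kind, in the IAO basis, at B3LYP-D3(BJ)/def2-SVP. In that structure you find C7-C4 with a bond order of 0.23 at the transition state and C3-C2 with a bond order of 0.33. C7-C4 stands at 24% of its change in bond order, and C3-C2 stands at 32% of its change in bond order. The blind forecast that C3-C2 would be further along than C7-C4 at the transition state has the numbers leaning in its favour: they put C3-C2 ahead, though not by enough on every measure for a firm call.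

And the double bond of partner B? It shows C4-C2 with a bond order of 1.62 at the transition state. Where does all this put the saddle point between the two ends? The two forming bonds have made 28% of their change in bond order on average, and the transition state is early. The path runs in one stage, and the saddle point has a single imaginary frequency of 354i cm-1.

Now for energies. From here on, unless the sentence names something else, read every energy as electronic energy at ωB97M-V/def2-TZVP on geometries from B3LYP-D3(BJ)/def2-SVP in the gas phase and every barrier as measured from the complex of the two partners. What does it cost to bend each partner into shape? Partner A takes 9.0 kcal/mol of electronic energy to distort partner A into its transition-state shape at B3LYP-D3(BJ)/def2-SVP in the gas phase. Partner B takes 7.0 kcal/mol of electronic energy to distort partner B into its transition-state shape at B3LYP-D3(BJ)/def2-SVP in the gas phase. Against these costs stands an electronic interaction energy of -21.4 kcal/mol between the two distorted partners at the transition state at B3LYP-D3(BJ)/def2-SVP in the gas phase.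

So how high is the climb? The calculation gives a barrier of 8.0 kcal/mol at ωB97M-V/def2-TZVP//B3LYP-D3(BJ)/def2-SVP in the gas phase, in electronic energy, above the complex of the two partners. The blind forecast of 17.5 kcal/mol for the barrier in electronic energy above the complex of the two partners at ωB97M-V/def2-TZVP//B3LYP-D3(BJ)/def2-SVP in the gas phase came out 9.5 kcal/mol too high.

And where does the step end? You arrive at the ring with a reaction energy of -54.1 kcal/mol at ωB97M-V/def2-TZVP//B3LYP-D3(BJ)/def2-SVP in the gas phase, in electronic energy, between the minima at the two ends of the path.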